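`CC(C)[C:4](=O)[O:9][N-:1][C:6](=O)[CH3:2]`

Let me see what sits around the reacting atoms. N1 carries the negative charge. N1 is bonded to O9 on one side and to the carbonyl carbon C6 on the other. C6 carries a methyl group, whose carbon is C2. O9 is bonded to a second carbonyl carbon, C4, and C4 carries an isopropyl group.

I write the step down: `CC(C)[C:4](=O)[O:9][N-:1][C:6](=O)[CH3:2]>>O=[C:6]=[N:1][CH3:2].CC(C)[C:4](=O)[O-:9]`.

As drawn, from left to right, this step is a Lossen rearrangement of an O-acyl hydroxamate anion to an isocyanate and a carboxylate ion.

Now I read the changes off the drawing. C2-C6 breaks. C2-N1 forms. N1-O9 breaks. C6-N1 rises to a double bond. So the methyl group moves from C6 onto N1, and O9 leaves with C4 as the carboxylate. The isopropyl group just rides along.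

Before any number, I take the reasoning of a forecast made from the structures alone. The forecaster reasoned that a carboxylate should be a good leaving group. It reasoned that breaking a weak nitrogen-oxygen bond should cost little. It thought the push from the anionic nitrogen strong. The forecaster judged methyl the poorest kind of migrating group, and it expected that to push the barrier up. For the overall step, the forecaster expected a clear release of energy. It reasoned that the isocyanate and a delocalized carboxylate should both be favourable products.

How high is the climb? I need a convention before I can answer. Energies are given in electronic energy at ωB97M-V/def2-TZVP//B3LYP-D3(BJ)/ma-def2-SVP (with p functions on hydrogen) in a conductor-like polarizable continuum model of water, unless something else is named, and a barrier is counted from the reactant at its lowest located minimum; the geometries were optimised in that medium too.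

The calculation gives a barrier of 31.4 kcal/mol in electronic energy above the reactant at its lowest located minimum at ωB97M-V/def2-TZVP//B3LYP-D3(BJ)/ma-def2-SVP (with p functions on hydrogen) in a conductor-like polarizable continuum model of water.

The blind forecast of 24.0 kcal/mol for the barrier in electronic energy above the reactant at its lowest located minimum at ωB97M-V/def2-TZVP//B3LYP-D3(BJ)/ma-def2-SVP (with p functions on hydrogen) in a conductor-like polarizable continuum model of water lies 7.4 kcal/mol under the calculated value.

I commit to that as my starting point and go through the kinds of energy, one at a time. The vibrations come in next. With them I have a barrier of 28.4 kcal/mol in electronic energy with zero-point energy above the reactant at its lowest located minimum at ωB97M-V/def2-TZVP//B3LYP-D3(BJ)/ma-def2-SVP (with p functions on hydrogen) in a conductor-like polarizable continuum model of water. Then I move on and find a barrier of 29.0 kcal/mol in enthalpy above the reactant at its lowest located minimum at ωB97M-V/def2-TZVP//B3LYP-D3(BJ)/ma-def2-SVP (with p functions on hydrogen) in a conductor-like polarizable continuum model of water.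

The next quantity is the difference between the saddle point and the reactant that enters the rate of a step, with all thermal terms counted.

For this step I arrive at a barrier of 26.7 kcal/mol in free energy (harmonic, 1 atm) above the reactant at its lowest located minimum at ωB97M-V/def2-TZVP//B3LYP-D3(BJ)/ma-def2-SVP (with p functions on hydrogen) in a conductor-like polarizable continuum model of water. Treating the low modes separately, I get a barrier of 27.4 kcal/mol in free energy (low modes after Grimme, 1 atm) above the reactant at its lowest located minimum at ωB97M-V/def2-TZVP//B3LYP-D3(BJ)/ma-def2-SVP (with p functions on hydrogen) in a conductor-like polarizable continuum model of water.

The standard state is the last thing to change. The harmonic treatment then comes to a barrier of 26.7 kcal/mol in free energy (harmonic, 1 M) above the reactant at its lowest located minimum at ωB97M-V/def2-TZVP//B3LYP-D3(BJ)/ma-def2-SVP (with p functions on hydrogen) in a conductor-like polarizable continuum model of water. The low-mode treatment comes to a barrier of 27.4 kcal/mol in free energy (low modes after Grimme, 1 M) above the reactant at its lowest located minimum at ωB97M-V/def2-TZVP//B3LYP-D3(BJ)/ma-def2-SVP (with p functions on hydrogen) in a conductor-like polarizable continuum model of water.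

Next I turn to the level of theory. Keeping the structures of the saddle point and of the minima on both sides as B3LYP-D3(BJ)/ma-def2-SVP (with p functions on hydrogen) gave them, the barrier in electronic energy above the reactant at its lowest located minimum in a conductor-like polarizable continuum model of water is 29.5 kcal/mol at B3LYP-D3(BJ)/ma-def2-SVP (with p functions on hydrogen), 26.3 kcal/mol at B3LYP-D3(BJ)/def2-TZVP, 32.1 kcal/mol at M06-2X/def2-TZVP, 31.0 kcal/mol at ωB97X-D/def2-TZVP and 31.4 kcal/mol at ωB97M-V/def2-TZVP.

The medium is my last check on the barrier. Going from the gas phase to a conductor-like polarizable continuum model of dichloromethane at B3LYP-D3(BJ)/ma-def2-SVP (with p functions on hydrogen), both on the geometries optimised in a conductor-like polarizable continuum model of water, in electronic energy, moves the barrier, counted from the reactant at its lowest located minimum, by 0.6 kcal/mol, which counts as about the same. Next, going from the gas phase to a conductor-like polarizable continuum model of acetonitrile at B3LYP-D3(BJ)/ma-def2-SVP (with p functions on hydrogen), both on the geometries optimised in a conductor-like polarizable continuum model of water, in electronic energy, moves the barrier, counted from the reactant at its lowest located minimum, by 0.8 kcal/mol, which counts as about the same. Then, going from the gas phase to a conductor-like polarizable continuum model of water at B3LYP-D3(BJ)/ma-def2-SVP (with p functions on hydrogen), both on the geometries optimised in a conductor-like polarizable continuum model of water, in electronic energy, moves the barrier, counted from the reactant at its lowest located minimum, by 0.9 kcal/mol, which counts as about the same.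

That leaves the question of where the step leads.

The path ends with a reaction energy of -26.9 kcal/mol in electronic energy between the minima at the two ends of the path at ωB97M-V/def2-TZVP//B3LYP-D3(BJ)/ma-def2-SVP (with p functions on hydrogen) in a conductor-like polarizable continuum model of water.

The geometry's own level gives a reaction energy of -31.5 kcal/mol in electronic energy between the minima at the two ends of the path at B3LYP-D3(BJ)/ma-def2-SVP (with p functions on hydrogen) in a conductor-like polarizable continuum model of water.

The separated products show a reaction energy of -23.2 kcal/mol in electronic energy between the separate, relaxed molecules of the two sides at ωB97M-V/def2-TZVP//B3LYP-D3(BJ)/ma-def2-SVP (with p functions on hydrogen) in a conductor-like polarizable continuum model of water.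

The blind forecast of -28.0 kcal/mol for the reaction energy in electronic energy between the separate, relaxed molecules of the two sides at ωB97M-V/def2-TZVP//B3LYP-D3(BJ)/ma-def2-SVP (with p functions on hydrogen) in a conductor-like polarizable continuum model of water lies 4.8 kcal/mol under the calculated value.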